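Notes to self on one step. Start at the reactant end of the path, where every bond is still as drawn on the left and nothing has started to change: `FC(F)(F)[C:9]([CH2:7][CH2:5][C:4](c1ccccc1)=[CH2:2])=[CH2:8]>>FC(F)(F)[C:9](=[CH2:7])[CH2:8][CH2:2][C:4](c1ccccc1)=[CH2:5]`.

The step drawn here, read from left to right, is a Cope rearrangement.

So what is sitting there at the start? One open-chain molecule. Reading along the reacting atoms gives a chain of six carbons: C2, C4, C5, C7, C9, C8. C2 and C4 are joined by a double bond, and so are C9 and C8. Between those two alkenes sit C5 and C7, two methylene groups joined by a single bond. C2 and C8 are the methylene ends of the chain, and on the left they are unbonded to each other.

Now what the reacting atoms carry. C4 bears a phenyl group and C9 bears a trifluoromethyl group. Those are the only substituents on the six carbons: C2, C5, C7 and C8 each carry two hydrogens. So the phenyl group stands next to C2 and C5, and the trifluoromethyl group next to C7 and C8.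

Next, the changes, read from the labels. C2-C8 forms. C5-C7 breaks. That is one bond made and one lost, and the other changes are in bonds already there. C4-C5 rises to a double bond, and C7-C9 rises to a double bond. C2-C4 drops to a single bond, and C9-C8 drops to a single bond.

On the right, the chain reads C5, C4, C2, C8, C9, C7. C2 and C8 are now the linking methylene groups, and C5 and C7 are the methylene ends. Each substituent stays on its carbon: phenyl on C4, trifluoromethyl on C9. Strip the labels and the right side is the very same molecule as the left, with a phenyl-bearing alkene and a trifluoromethyl-bearing alkene linked by two methylene groups. Only the labels tell the two ends of the path apart.

At the saddle point the six reacting atoms form a ring with a chair shape, closed through C2-C8 and still holding C5-C7. How far have those two bonds come there, and where does that stand among the steps of this class?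

Counted from the minimum at the reactant end of the path, the energies are electronic, at B3LYP-D3(BJ)/def2-SVP in the gas phase; how far a bond has come is measured by the share made of its change in Wiberg bond order from end to end of the path. The step has a barrier of 26.4 kcal/mol and a reaction energy of 0.0 kcal/mol. The saddle point has C2-C8 at 1.78 Å (bond order 0.68) and C5-C7 at 1.73 Å (bond order 0.74). At the saddle point the two forming and breaking bonds have come 47% of their way on the mean; its class, 509 steps computed alike, has a median of 49%, with eight of ten from 47% to 53%: this step lies at the lower edge of that span, within a point of its end. Up to a reaction energy of -2.0 kcal/mol, their median, these steps make up the half with the lower reaction energies, with saddle points at a median of 48%; the other half at 50%: in this class the bonds have come less far at the saddle points of the steps with the lower reaction energies; this step is of the half with the higher reaction energies. Three classes, computed alike and ordered by their median reaction energies, each with that median and, behind it, the median of how far the bonds have come at its saddle points: a loss of carbon dioxide from a dioxazolone to an isocyanate (the Lossen type), 65 steps: -46.0 kcal/mol, 45%; a [2+2] cycloaddition of a ketene with an alkene to a cyclobutanone, 53 steps: -28.4 kcal/mol, 41%; this step's class, 509 steps: -2.0 kcal/mol, 49%. Within 4 points of the median of this step's class: there lie eight of ten or more of its steps, and so much a next step of the class has to allow for; less far the lower that next step's reaction energy. With the geometries unchanged, a better level, ωB97M-V/def2-TZVP, gives this step a barrier of 33.6 kcal/mol.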